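`O=C[C:9]1=[CH:1][CH:2]=[CH:4][C@H:3]1[SiH3:8]`

Start with what sits on the ring, as you would at the board. On the left, C3 carries the silyl group and a hydrogen, and its ring neighbour C9 carries the formyl group and a double bond to C1. Here is the step as drawn: `O=C[C:9]1=[CH:1][CH:2]=[CH:4][C@H:3]1[SiH3:8]>>O=C[C@:9]1([SiH3:8])[CH:1]=[CH:2][CH:4]=[CH:3]1`. On the right, C9 holds both the silyl group and the formyl group.

As drawn, from left to right, this step is a [1,5]-sigmatropic shift of a silyl group around a cyclopentadiene ring.

What has to change? The Si8-C3 bond breaks and the Si8-C9 bond forms. C3-C4 and C1-C2 each rise to a double bond, while C9-C1 and C2-C4 each drop to a single bond.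

What would you say from the structures alone? The forecaster reasoned that a large, polarisable silicon would shift easily over a hardly distorted ring. The forecaster pictured the migrating silyl group as somewhat positive and the ring as somewhat negative. It reasoned that the formyl group on C9 should accommodate that charge and lower the barrier relative to a plain ring. The forecaster expected the step to be uphill. It reasoned that the formyl group would lose its conjugation with the diene once C9 became a quaternary carbon.

So how high is the climb? Unless something else is named, an energy here is an electronic energy at ωB97M-V/def2-TZVP on geometries from B3LYP-D3(BJ)/def2-SVP in the gas phase, and a barrier is counted from the reactant at its lowest located minimum. The calculation gives a barrier in electronic energy above the reactant at its lowest located minimum at ωB97M-V/def2-TZVP//B3LYP-D3(BJ)/def2-SVP in the gas phase that comes to 14.7 kcal/mol.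

The blind forecast of 14.0 kcal/mol for the barrier in electronic energy above the reactant at its lowest located minimum at ωB97M-V/def2-TZVP//B3LYP-D3(BJ)/def2-SVP in the gas phase came out 0.7 kcal/mol too low, which counts as a hit.

Now go through the other kinds of energy. With zero-point energy included, you have a barrier in electronic energy with zero-point energy above the reactant at its lowest located minimum at ωB97M-V/def2-TZVP//B3LYP-D3(BJ)/def2-SVP in the gas phase that comes to 14.4 kcal/mol. Move on to enthalpy and you reach a barrier in enthalpy above the reactant at its lowest located minimum at ωB97M-V/def2-TZVP//B3LYP-D3(BJ)/def2-SVP in the gas phase that comes to 14.0 kcal/mol. Next comes a barrier in free energy (harmonic, 1 atm) above the reactant at its lowest located minimum at ωB97M-V/def2-TZVP//B3LYP-D3(BJ)/def2-SVP in the gas phase that comes to 15.1 kcal/mol.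

What does the treatment of low modes after Grimme do? It gives each vibration an entropy between that of a harmonic oscillator and that of a free rotor, the closer to the rotor the softer the vibration, and every other term stays harmonic. With that treatment you get a barrier in free energy (low modes after Grimme, 1 atm) above the reactant at its lowest located minimum at ωB97M-V/def2-TZVP//B3LYP-D3(BJ)/def2-SVP in the gas phase that comes to 15.0 kcal/mol.

And the standard state? Switch it and you read a barrier in free energy (harmonic, 1 M) above the reactant at its lowest located minimum at ωB97M-V/def2-TZVP//B3LYP-D3(BJ)/def2-SVP in the gas phase that comes to 15.1 kcal/mol. Keep the low modes after Grimme there and the step has a barrier in free energy (low modes after Grimme, 1 M) above the reactant at its lowest located minimum at ωB97M-V/def2-TZVP//B3LYP-D3(BJ)/def2-SVP in the gas phase that comes to 15.0 kcal/mol.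

Where does the step lead?

The step shows a reaction energy in electronic energy between the minima at the two ends of the path at ωB97M-V/def2-TZVP//B3LYP-D3(BJ)/def2-SVP in the gas phase that comes to 6.0 kcal/mol.

It also has a reaction energy in electronic energy between the separate, relaxed molecules of the two sides at ωB97M-V/def2-TZVP//B3LYP-D3(BJ)/def2-SVP in the gas phase that comes to 6.0 kcal/mol.

You can also read a reaction energy in electronic energy between the minima at the two ends of the path at B3LYP-D3(BJ)/def2-SVP in the gas phase that comes to 8.4 kcal/mol.

As for where the step ends, the blind forecast of 4.0 kcal/mol for the reaction energy in electronic energy between the separate, relaxed molecules of the two sides at ωB97M-V/def2-TZVP//B3LYP-D3(BJ)/def2-SVP in the gas phase came out 2.0 kcal/mol too low, which counts as a hit.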